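One position varies in this series: the ring on the methylene carbon of the alkyne partner. Six groups are tried there: 3-chlorophenyl, 4-fluorophenyl, 3-furyl, oxazol-2-yl, 2-chlorophenyl and 2-pyridyl. What has to be known before any number is read? First, what stays the same. The partner `CC=[N+]=[N-]` is common to all six, and the 3-chlorophenyl member, with `C#CCc1cccc(Cl)c1` as its alkyne, can stand for the others as drawn: `C[CH:1]=[N+:7]=[N-:3].Clc1cccc(C[C:9]#[CH:6])c1>>C[C@H:1]1[N:7]=[N:3][C:9](Cc2cccc(Cl)c2)=[CH:6]1`. Two bonds form, C1-C6 and N3-C9. C1-N7 drops to a single bond. C6-C9, drawn triple in the alkyne, stands double in the product `C[C@@H:1]1[CH:6]=[C:9](Cc2cccc(Cl)c2)[N:3]=[N:7]1`. At the transition state the reacting atoms form a ring of five atoms: C1, N7, N3, C9 and C6, and this holds for every member.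

Second, where the difference lies. The varied ring is joined to the methylene carbon, and that carbon is bonded to C9, so one atom stands between the ring and the reacting atoms. Three members carry a halogen on a benzene ring. The other three carry a heteroatom in the ring itself: oxygen in 3-furyl, oxygen and nitrogen in oxazol-2-yl, nitrogen in 2-pyridyl. In 2-chlorophenyl, 2-pyridyl and oxazol-2-yl, a chlorine or a ring heteroatom stands beside the ring carbon that holds the methylene.

How high is each barrier, then? A barrier needs a stated reference: here the level is ωB97M-V/def2-TZVP//B3LYP-D3(BJ)/def2-SVP in the gas phase, energies are told in electronic energy and a barrier is measured from the separated molecules, save where something else is named. The first pair to compare holds two of the halogen-bearing rings: the barrier in electronic energy above the separated molecules at ωB97M-V/def2-TZVP//B3LYP-D3(BJ)/def2-SVP in the gas phase for the 3-chlorophenyl member, 13.9 kcal/mol, and that for the 4-fluorophenyl member, 14.3 kcal/mol, are about the same. The two oxygen-bearing rings come next: the barrier in electronic energy above the separated molecules at ωB97M-V/def2-TZVP//B3LYP-D3(BJ)/def2-SVP in the gas phase for the 3-furyl member, 14.1 kcal/mol, and that for the oxazol-2-yl member, 13.3 kcal/mol, are about the same. Then comes the pair with a chlorine or a ring nitrogen beside the attachment carbon: the barrier in electronic energy above the separated molecules at ωB97M-V/def2-TZVP//B3LYP-D3(BJ)/def2-SVP in the gas phase for the 2-chlorophenyl member, 14.7 kcal/mol, and that for the 2-pyridyl member, 14.5 kcal/mol, are about the same. Over all six, the calculation finds a range of 1.4 kcal/mol between the lowest and the highest value of the barrier in electronic energy above the separated molecules at ωB97M-V/def2-TZVP//B3LYP-D3(BJ)/def2-SVP in the gas phase in the series.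

Does the reaction energy change from member to member along with the barrier? For the first pair there is a reaction energy for the 3-chlorophenyl member of -60.6 kcal/mol in electronic energy between the separate, relaxed molecules of the two sides at ωB97M-V/def2-TZVP//B3LYP-D3(BJ)/def2-SVP in the gas phase, beside a reaction energy for the 4-fluorophenyl member of -60.6 kcal/mol in electronic energy between the separate, relaxed molecules of the two sides at ωB97M-V/def2-TZVP//B3LYP-D3(BJ)/def2-SVP in the gas phase. The oxygen-bearing pair stands at a reaction energy for the 3-furyl member of -60.9 kcal/mol in electronic energy between the separate, relaxed molecules of the two sides at ωB97M-V/def2-TZVP//B3LYP-D3(BJ)/def2-SVP in the gas phase and a reaction energy for the oxazol-2-yl member of -61.0 kcal/mol in electronic energy between the separate, relaxed molecules of the two sides at ωB97M-V/def2-TZVP//B3LYP-D3(BJ)/def2-SVP in the gas phase. The third pair comes to a reaction energy for the 2-chlorophenyl member of -60.0 kcal/mol in electronic energy between the separate, relaxed molecules of the two sides at ωB97M-V/def2-TZVP//B3LYP-D3(BJ)/def2-SVP in the gas phase and a reaction energy for the 2-pyridyl member of -59.4 kcal/mol in electronic energy between the separate, relaxed molecules of the two sides at ωB97M-V/def2-TZVP//B3LYP-D3(BJ)/def2-SVP in the gas phase.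

A sceptic asks next about the saddle point itself: where on the path does it stand? Charges are IAO charges and bond orders are Wiberg bond orders in the IAO basis, at B3LYP-D3(BJ)/def2-SVP. On that footing, the transition state is early in all six members. And what of one new bond, C1-C6, member by member? The optimised structures have a C1-C6 distance of 2.23 Å at the transition state of the 3-chlorophenyl member, a C1-C6 distance of 2.24 Å at the transition state of the 4-fluorophenyl member and a C1-C6 distance of 2.25 Å at the transition state of the 3-furyl member. The remaining three have a C1-C6 distance of 2.24 Å at the transition state of the oxazol-2-yl member, a C1-C6 distance of 2.25 Å at the transition state of the 2-chlorophenyl member and a C1-C6 distance of 2.22 Å at the transition state of the 2-pyridyl member.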